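What happens, bond by bond, in `C[C@H:8]1[CH:4]=[C:7](c2cccc(Cl)c2)[CH2:2][C:9](=O)[O:5]1>>C/[CH:8]=[CH:4]/[C:7](c1cccc(Cl)c1)=[CH2:2].O=[C:9]=[O:5]`, and how high is the climb?

Good question; let us start with what sits where in the drawing. The ring on the left has six members: O5, C9, C2, C7, C4 and C8. C8 carries a methyl group and a hydrogen, and it is bonded to the ring oxygen O5 and to C4. C4 and C7 share the one carbon-carbon double bond of the ring, and C7 also carries the chlorophenyl ring. Next to C7 sits C2, a methylene carbon, and C2 is bonded to C9. C9 is the carbonyl carbon of the cyclic ester: it holds the exocyclic oxygen as well as O5.

Now compare the two sides of the arrow. On the right stand a diene and carbon dioxide, so two ring bonds must break: C2-C9 and C8-O5. C2-C7 rises to a double bond, C4-C8 rises to a double bond, C7-C4 drops to a single bond, and O5-C9 rises to a double bond. The atoms C8, C4, C7 and C2 stay joined as a chain, while O5 and C9 leave with the carbonyl oxygen as carbon dioxide. The step drawn here, read from left to right, is a retro-hetero-Diels-Alder loss of carbon dioxide from a 3,6-dihydro-2-pyranone to a diene.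

What would one foresee from these structures alone? Here is the reasoning of a forecaster with no numbers in hand.

The forecaster reasoned that six electrons would move around the ring at once. It expected a single transition state with no intermediate, and it concluded that the path would run in one stage. The forecaster argued that the two breaking bonds would still not move in step. It judged C8-O5 to be the more polar bond, and it reasoned that the methyl group on C8 would support positive character on that carbon. The forecaster mistakenly reasoned that any charge or radical character growing at C2 should spread over C7 and the chlorophenyl ring (such character would spread instead to C4, the far end of the allyl unit), and it expected that supposed help to come mainly in the later part of the path. The forecaster concluded that C8-O5 would run ahead with C2-C9 lagging. The forecaster reasoned that two single bonds would have to go before the gain from the diene and from carbon dioxide would be felt. It thought the aryl and methyl groups would lower the climb somewhat but not dramatically. It expected both bonds to be well stretched before that gain arrived, and it judged that the transition state would be central.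

Now we walk the path in the calculation, and two conventions come along. Energies are given in electronic energy at B3LYP-D3(BJ)/def2-SVP in the gas phase, unless something else is named, and a barrier is counted from the minimum at the reactant end of the path. Bond orders are Wiberg bond orders in the IAO basis and charges are IAO charges. As for the overall shape, the blind forecast that the path would run in one stage holds: the path has a single stage.

What is there to look at in the molecule? The pair of ring bonds that break. Compare their lengths and bond orders at this place: 50% into the stretch of the path in which the bonds change, the electronic energy at B3LYP-D3(BJ)/def2-SVP in the gas phase stands at 31.7 kcal/mol above the minimum at the reactant end of the path; C2-C9 is 1.68 Å long (bond order 0.71), C8-O5 is 2.24 Å long (0.26).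

Where, then, is the saddle point? The transition state comes at 52% of the stretch of the path in which the bonds change. The blind forecast that the transition state would be central holds: judged by how far the bond changes have come, the transition state is central.

And how high is it? The climb to that transition state comes out as a 31.8 kcal/mol barrier in electronic energy above the minimum at the reactant end of the path at B3LYP-D3(BJ)/def2-SVP in the gas phase. Beside it stands a 37.9 kcal/mol barrier in electronic energy above the minimum at the reactant end of the path at ωB97M-V/def2-TZVP//B3LYP-D3(BJ)/def2-SVP in the gas phase. As to the height, the blind forecast of 44.0 kcal/mol for the barrier in electronic energy above the minimum at the reactant end of the path at B3LYP-D3(BJ)/def2-SVP in the gas phase was 12.2 kcal/mol too high.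

Do the two ring bonds change together, or one after the other? Follow each bond by itself. C8-O5 reaches half of its change at 36% of the stretch of the path in which the bonds change, and C2-C9 reaches half of its change at 66% of that stretch. At the transition state, C2-C9 is less advanced than C8-O5. On the sequence, the blind forecast that C8-O5 would change before C2-C9 along the path holds: along the path C8-O5 changes before C2-C9.

Past the saddle point, the same pair of ring bonds is worth one more look. 99% into the stretch of the path in which the bonds change, the electronic energy at B3LYP-D3(BJ)/def2-SVP in the gas phase stands at 14.9 kcal/mol above the minimum at the reactant end of the path; C2-C9 is 2.38 Å long (bond order 0.09), C8-O5 is 2.55 Å long (0.02). At 99% of that stretch the path is not yet at its end: the energy there lies 14.1 kcal/mol above the minimum at the product end of the path. The calculation gives a reaction energy in electronic energy between the minima at the two ends of the path at B3LYP-D3(BJ)/def2-SVP in the gas phase that comes to 0.8 kcal/mol.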